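In the step `CCC[C-:5]([CH:8]=[CH2:2])[N+:1]#[C:4]C>>CCC[C:5]1=[CH:8][CH2:2][C:4](C)=[N:1]1`, how far has the new bond come at the transition state, and how high is the barrier?

As drawn, from left to right, this step is a 1,5-electrocyclisation of a C-vinyl nitrile ylide.

The answer starts from the drawing. The reactant is an open chain with two formal charges side by side: C5 carries the negative one and N1 the positive one. C5 holds three groups: a propyl group, the vinyl group made up of C8 and its terminal methylene C2, and N1. N1 is joined by a triple bond to C4, and C4 carries a methyl group.

The product is a five-membered ring with no formal charges. Going round it, one meets C5, C8, C2, C4 and N1. Comparing the two sides, one bond forms: C4-C2, which joins the two ends of the chain. C8-C2 drops to a single bond, and C5-C8 rises to a double bond. The triple bond at N1 is drawn as a double bond in the product. C5-N1 is drawn single on both sides.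

This leaves three things open. How long is the new bond at the transition state? What has happened by then to the bonds already present, C5-N1 included? Does charge shift on the two carbons that join?

By bond order is meant the Wiberg bond order in the IAO basis, by charge the IAO charge, at B3LYP-D3(BJ)/def2-SVP. The optimised saddle point has C4-C2 at 2.44 Å at the transition state, against C4-C2 at 1.51 Å at the product end of the path. C4-C2 has made 25% of its change in bond order at the transition state, with a bond order of 0.32 for C4-C2. Along the chain, the same structure carries a bond order of 1.32 for C5-C8, a bond order of 1.58 for C8-C2 and a bond order of 1.36 for C5-N1.

As for the charges, the calculation places C4 with a charge of -0.04 e at the reactant end of the path and C2 with a charge of -0.31 e. Beside these stand C4 with a charge of 0.05 e at the transition state and C2 with a charge of -0.32 e.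

Where between reactant and product does this point lie, and does anything interrupt the path? This is an early transition state, and the path runs in one stage.

What remains is the height of the climb and the end of the step. Energies are given in electronic energy at PBE0-D3(BJ)/def2-TZVP//B3LYP-D3(BJ)/def2-SVP in the gas phase, unless something else is named, and a barrier is counted from the reactant at its lowest located minimum. The calculation gives a barrier of 11.1 kcal/mol in electronic energy above the reactant at its lowest located minimum at PBE0-D3(BJ)/def2-TZVP//B3LYP-D3(BJ)/def2-SVP in the gas phase. The step closes with a reaction energy in electronic energy between the separate, relaxed molecules of the two sides at PBE0-D3(BJ)/def2-TZVP//B3LYP-D3(BJ)/def2-SVP in the gas phase that comes to -49.3 kcal/mol.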